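Here is the drawing the forecaster met: `c1coc(-c2cc[c:6]([N:5]=[N+:7]=[N-:2])[n:1]c2)n1>>c1coc(-c2cc[c:6]3[n:5][n:7][n:2][n:1]3c2)n1`. The forecaster thought at once that the terminal azide nitrogen N2 would swing toward the ring nitrogen N1. The step drawn here, read from left to right, is an azide-tetrazole ring closure.

I read the structures myself before going on. The chain N5, N7, N2 hangs on C6. C6 is bonded to the ring nitrogen N1. An oxazole ring is attached at another carbon of the pyridine ring, and it stays untouched. One molecule goes in and one molecule comes out. The product has a five-membered ring fused onto the six-membered ring. N1-N2 forms, and that is the one new bond. I commit to that reading.

Now the forecaster's path to its numbers. The forecaster reasoned that the closure would have electrocyclic character. It reasoned that entropy should cost little because the two ends would stand close together. The forecaster expected the cost to come from three things: bending the azide unit, shortening the contact between N1 and N2, and reorganizing the pi system of the pyridine ring. It reasoned that N1 would be the nucleophilic end. It expected the oxazolyl group to raise the barrier slightly since that ring should be mildly electron-withdrawing. The forecaster concluded with one figure for the free-energy barrier. It expected the new contact at the saddle point to sit between a single bond and van der Waals contact. It expected the azide to be only partly bent there. The transition state should then stand roughly midway along the path, neither clearly early nor late.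

I turn to the calculation now. I need the ground rules for the energies: unless something else is named, an energy here is a free energy (low modes after Grimme, 1 M) at ωB97M-V/def2-TZVP on geometries from B3LYP-D3(BJ)/def2-SVP in the gas phase, and a barrier is counted from the minimum at the reactant end of the path. The path has a single stage. For the step as a whole I note a reaction energy of -1.9 kcal/mol in free energy (low modes after Grimme, 1 M) between the minima at the two ends of the path at ωB97M-V/def2-TZVP//B3LYP-D3(BJ)/def2-SVP in the gas phase.

Now the climb itself, level by level. The barrier in free energy (low modes after Grimme, 1 M) above the minimum at the reactant end of the path in the gas phase, always with the saddle point and the minima on both sides as optimised at B3LYP-D3(BJ)/def2-SVP, comes to 20.9 kcal/mol at B3LYP-D3(BJ)/def2-SVP, 21.5 kcal/mol at M06-2X/6-31G(d), 23.9 kcal/mol at M06-2X/def2-TZVP, 22.3 kcal/mol at ωB97X-D/def2-SVP and 20.4 kcal/mol at ωB97M-V/def2-TZVP. The blind forecast of 22.0 kcal/mol for the barrier in free energy (low modes after Grimme, 1 M) above the minimum at the reactant end of the path at ωB97M-V/def2-TZVP//B3LYP-D3(BJ)/def2-SVP in the gas phase came out 1.6 kcal/mol too high, which counts as a hit.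

The new bond is my next question. I start from the far end of the path, where the optimised structure has N1-N2 at 1.35 Å at the product end of the path. The saddle point has N1-N2 at 1.97 Å at the transition state. The forecast of 2.00 Å for N1-N2 came out 0.03 Å too long, which counts as a hit.

Charges and bond orders come next, and I fix their meaning: by bond order is meant the Wiberg bond order in the IAO basis, by charge the IAO charge, at B3LYP-D3(BJ)/def2-SVP. The path starts with a charge of -0.31 e on N1 at the reactant end of the path, and the saddle point has a charge of -0.18 e on N1 at the transition state. The other end of the new bond goes from a charge of -0.13 e on N2 at the reactant end of the path to a charge of -0.07 e on N2 at the transition state.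

Now I ask how far each changing bond has come. The saddle point carries N1-N2 with a bond order of 0.45, along with C6-N5 with a bond order of 1.20 and N7-N2 with a bond order of 2.09. N1-N2 has covered 37% of the way to its product bond order. The blind forecast that the transition state would be central does not hold: the transition state is early.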